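Exam question: at the saddle point of `C[C:2](C)([C:1](=O)O)[C@H:4](C)N>>C[C:2](C)=[C:4](C)N.O=[CH:1]O` the reacting atoms C1, C2, C4 and H4 form a ring of four atoms; which bonds change in this ring, and what does the calculation give for the barrier of the step and for a further step of its class?

In this step a carbon-hydrogen bond forms, a carbon-carbon bond breaks, a carbon-hydrogen bond breaks and a carbon-carbon single bond becomes a double bond; the steps of its class, steps that start from one molecule, taken from two public data sets and computed anew, all share this pattern of bonds between the same elements. The sorting looks at the changing bonds and at which of them share an atom, at nothing beyond in the molecule; the members hold up to 10 non-hydrogen atoms.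

The reactant `C[C@H:4](N)[C:2](C)(C)[C:1](=O)O` is an open-chain beta-amino acid with a stereocentre at C4. C1 is the carboxyl carbon and bears the carbonyl oxygen and the hydroxyl group. C2 is a quaternary carbon, joined to C1 and C4 and bearing two methyl groups. C4 is joined to C2 and bears a methyl group, the amino group and H4. In the ring at the saddle point, C2-C1 breaks, which detaches the whole carboxyl group from C2, and C4-H4 breaks. C1-H4 forms, and C2-C4 rises to a double bond. One molecule gives two. The first product, `C[C:2](C)=[C:4](C)N`, is an enamine: the new double bond joins C2, with its two methyl groups, to C4, with a methyl group and the amino group, and C4 carries no hydrogen and is no stereocentre. The second product, `O=[CH:1]O`, is formic acid, in which the new bond ties H4 to C1, beside the carbonyl oxygen and the hydroxyl group.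

Both barriers count from the minimum at the reactant end of the path, at B3LYP-D3(BJ)/def2-SVP, with geometries and harmonic frequencies of that level, as an ideal gas at 298.15 K and 1 atm; in this class one molecule passes through the saddle point. A free energy of activation holds more than the electronic barrier: the changes in zero-point energy and thermal enthalpy, and the entropy change times minus the temperature. The electronic barrier of this step, 65.7 kcal/mol, becomes 62.7 kcal/mol in free energy: the correction amounts to -3.0 kcal/mol. Counted over 270 of the class's steps, the correction has a median of -3.1 kcal/mol; the middle four fifths reach from -6.1 kcal/mol to -2.0 kcal/mol; the step told here lies inside that range. Taking 3.1 kcal/mol off the electronic barrier of each of these steps gave the one in free energy to within 3.0 kcal/mol in at least four cases in five: the margin to keep. What the median correction gives here, 62.6 kcal/mol, misses the computed 62.7 kcal/mol by 0.1 kcal/mol: inside the margin.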